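The forecaster could see the drawn structures, the bonds that change, the level and the medium; it could see no length, no bond order and no energy of the calculation. The reaction is `C[CH2:1][CH2:7][CH:8](O)[CH:4]([NH2:3])[NH2:10]>>[NH2+:3]=[C-:4][NH2:10].O[CH:8]=[CH2:7].C[CH3:1]`. The reactant `C[CH2:1][CH2:7][CH:8](O)[CH:4]([NH2:3])[NH2:10]` is a single molecule, and the product side holds three: `[NH2:10][C-:4]=[NH2+:3]`, `[CH2:7]=[CH:8]O` and `C[CH3:1]`. Between the two drawings C4-H4 breaks and C1-H4 forms, which places H4 on the ethyl fragment. The two carbon-carbon bonds C7-C1 and C8-C4 break. C8-C7, drawn single in the reactant, rises to a double bond in the product that carries the hydroxyl group, and C4-N3 rises from a single to a double bond in the carbene product as drawn. The atoms H4, C4, C8, C7 and C1 form a ring of five atoms at the transition state.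

The forecaster reasoned that a five-membered ring should be a cramped frame for moving a hydrogen atom. It reasoned that the two amino groups on C4 would support the carbene carbon left behind, and that the step would be thinkable only with their help. The forecaster argued that two carbon-carbon single bonds would be traded for one pi bond and a carbene, so that the products should lie high in energy. The forecaster concluded that the transition state should therefore be late. The forecaster pictured C8-C4 as stretched a long distance there, and it expected C1-H4 to be fairly short already. The forecaster expected a very high barrier, because three fragments would be made in a single step with a cramped hydrogen transfer.

The geometry comes next. The saddle point shows lengths of 1.70 Å for C1-H4 and 1.17 Å for C4-H4 and 2.56 Å for C7-C1 and 2.25 Å for C8-C4 at the transition state. On the two bonds to H4: C4-H4 at the transition state, 1.17 Å, is shorter than C1-H4, 1.70 Å. On the two carbon-carbon bonds: C7-C1 at the transition state, 2.56 Å, is longer than C8-C4, 2.25 Å.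

How far has each bond changed at the saddle point? For what follows, charges are IAO charges and bond orders are Wiberg bond orders in the IAO basis, at B3LYP-D3(BJ)/def2-SVP on the data set's geometries. The calculation gives C1-H4 with a bond order of 0.22 at the transition state and C4-H4 with a bond order of 0.71. For the hydrogen transfer, C1-H4 stands at 23% of its change in bond order, and C4-H4 stands at 24% of its change in bond order. For the carbon skeleton, C7-C1 stands at 68% of its change in bond order, and C8-C4 stands at 68% of its change in bond order. Set against the hydrogen transfer, C8-C4 is further along than C1-H4 at the transition state, and at the transition state, C7-C1 is further along than C4-H4. The emerging double bond appears as C8-C7 with a bond order of 1.52 at the transition state. Around the carbene carbon the calculation finds C4-N3 with a bond order of 1.23 and C4-N10 with a bond order of 1.26. The charges include C1 with a charge of -0.44 e and H4 with a charge of 0.16 e. Over the whole set, the four forming and breaking bonds have made 46% of their change in bond order on average. The calculation also gives a synchronicity of 0.67 at the transition state.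

The energies need a convention: unless something else is named, an energy here is an electronic energy at B3LYP-D3/TZVP in the gas phase, and a barrier is counted from the reactant as the data set optimised it on its own. Bond orders and charges are ours, at B3LYP-D3(BJ)/def2-SVP on the geometries of the RGD1 data set; the energies are that set's own, at B3LYP-D3/TZVP; the set assigned the saddle point to this reaction with a trained classifier, and it reports no path followed from it at a DFT level. For the forward direction the calculation gives a barrier in electronic energy at B3LYP-D3/TZVP in the gas phase (above the reactant as the data set optimised it on its own) that comes to 98.8 kcal/mol. Between the two sides it gives a reaction energy in electronic energy at B3LYP-D3/TZVP in the gas phase (between the molecules of the two sides, each as the data set optimised it on its own) that comes to 48.9 kcal/mol. For the way back it gives a reverse barrier in electronic energy at B3LYP-D3/TZVP in the gas phase (above the separate products, each as the data set optimised it on its own) that comes to 49.9 kcal/mol.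

The verdicts come item by item. On the position of the transition state: the blind forecast that the transition state would be late does not hold: the transition state is central. On the forming bond to hydrogen: the blind forecast of 1.35 Å for C1-H4 at the transition state is 0.35 Å shorter than the calculated value. On the bond between C8 and the carbene carbon: the forecast of 2.30 Å for C8-C4 is 0.05 Å longer than the calculated value and counts as a hit. On the barrier: the blind forecast of 80.0 kcal/mol for the barrier in electronic energy at B3LYP-D3/TZVP in the gas phase (above the reactant as the data set optimised it on its own) lies 18.8 kcal/mol under the calculated value.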